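`COC(OC)[c:7]1[n:2][s:5][c:4](=O)[o:8]1`

Bonds to account for, C7-O8 and S5-C4, in `COC(OC)[c:7]1[n:2][s:5][c:4](=O)[o:8]1>>COC(OC)[C:7]#[N+:2][S-:5].O=[C:4]=[O:8]`: both break, and no bond forms. The reactant is a neutral five-membered ring with one substituent, a dimethoxymethyl group. Going round the ring: C7, N2, S5, C4, O8, back to C7. C7 is double-bonded to N2 and carries the dimethoxymethyl group, whose central carbon bears one hydrogen and two methoxy groups. N2 and S5 have no substituent. C4 sits between S5 and O8 and carries a carbonyl oxygen outside the ring. The ring comes apart into two molecules. One is an open chain that ends in sulfur: C7-N2 is now a triple bond, N2 bears a formal positive charge, and S5, now terminal, bears a formal negative charge. The other is carbon dioxide: C4-O8 rises to a double bond, which gives C4 two double bonds to oxygen.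

Of this reaction's class 30 reactions are computed by us and summarised on a card (the numbers of one class's reactions, counted together); each is, as drawn, a loss of carbon dioxide from a 1,3,4-oxathiazol-2-one to a nitrile sulfide; these reactions all start from a 1,3,4-oxathiazol-2-one with an aryl, hetaryl, alkyl or substituted alkyl group at position 5. All energies here are electronic, at ωB97M-V/def2-TZVP//B3LYP-D3(BJ)/def2-SVP in the gas phase, and a barrier is measured from the minimum at the reactant end of the path. Eight of ten barriers of the card lie between 38.6 kcal/mol and 43.3 kcal/mol; the median is 42.1 kcal/mol. As an estimate for a member left out, the median of the others has a mean absolute error of 1.7 kcal/mol; for 70% of the members it lies within two kcal/mol. For this reaction the estimate, the median of the other members, is 42.0 kcal/mol. This reaction's calculated barrier is 42.4 kcal/mol. Among the card's barriers this one lies inside the span that holds eight of ten. The estimate stands 0.4 kcal/mol too low, which is smaller than the 1.7 kcal/mol that the card errs by on the mean. At the saddle point, in eight of ten of the card's reactions C7-O8 measures between 2.01 Å and 2.05 Å; the card's estimate is 2.04 Å, the calculated length 2.01 Å; in eight of ten of the card's reactions S5-C4 measures between 2.18 Å and 2.25 Å; the card's estimate is 2.21 Å, the calculated length 2.27 Å.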